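I take the structures the way the forecaster took them: `CC(C)(C)c1ccc2ncc(NC(=O)[C@H]3C[C@H](CN)C[N@@+:6]3([CH2:1][CH:4]=[CH2:8])[O-:3])cc2c1>>CC(c1cc2c(cc1)ncc(c2)NC(=O)[C@@H]1[N:6](C[C@@H](CN)C1)[O:3][CH2:8][CH:4]=[CH2:1])(C)C`. In kind, the step is a [2,3]-sigmatropic shift of an N-allyl amine oxide.

The forecaster thought that O3 should be a strong nucleophile in the gas phase. It reasoned that this should keep the intrinsic barrier down. It judged that a weak contact from the amide hydrogen to O3 would steady the reactant more than the transition state. It concluded that the barrier should go up a little on that account.

Now I read the bonds off the drawing. In the reactant N6 carries the positive formal charge and O3 the negative one. C1 is bonded to N6, C4 links C1 and C8, and C8 is the terminal alkene carbon. In the product O3 is bonded to N6 and to C8, and C1 is the terminal alkene carbon. So C8-O3 forms and C1-N6 breaks. C4-C1 becomes double, and C8-C4 becomes single.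

What about the lengths at the saddle point? The forecaster expected C1-N6 to be stretched but not cut through, since the charged nitrogen should let go readily. The forecaster pictured an early transition state. It expected C8-O3 to be long but within bonding contact, and it expected that bond to exceed C1-N6 in length.

Now I turn to the calculation. Counting starts at the reactant-side minimum, with gas-phase electronic energy. The source of both geometries and energies is a neural network potential named OrbMol v2.

How high is the climb? The calculation shows a 29.3 kcal/mol barrier. The blind forecast of 18.0 kcal/mol for the barrier lay 11.3 kcal/mol too low. Next comes a -2.6 kcal/mol reaction energy from start to end of the path. The path was traced from a single starting conformer.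

I move on to the bonds. GFN2-xTB yielded the bond orders, of Wiberg's kind. I begin with the allyl carbons. The saddle point has a C4-C1 bond order of 1.53 at the saddle and a C8-C4 bond order of 1.36.

Now the breaking bond. The reactant has C1-N6 at 1.50 Å at the path's reactant end. The saddle point has a C1-N6 length of 2.00 Å at the saddle point. The forecast of 2.00 Å for C1-N6 came out right to the printed digit. Its strength there is a C1-N6 bond order of 0.33.

On to the forming bond. The saddle point gives it a C8-O3 bond order of 0.50. Taken together, the bond orders put the transition state later than the forecaster pictured. The product has C8-O3 of length 1.43 Å at the path's product end. The optimised saddle point has a C8-O3 distance of 1.86 Å at the saddle point. The guess of 2.10 Å for C8-O3 turned out 0.24 Å too long. The expectation that C8-O3 would exceed C1-N6 in length did not hold. The potential was trained to match ωB97M-V in def2-TZVPD. To match DFT on like steps, the energy of the saddle point was lowered by three tenths of a kcal/mol. Not drawn is a hydrogen bond at all three points, from a hydrogen on nitrogen to O3.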